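I look at the drawing and at what sits on the reacting atoms: `Cl[C:7]1=[CH:2]C[CH:5]=[CH:6]1.C/[N:9]=[CH:1]/c1cccc(Cl)c1>>C[N:9]1[C@@H:5]2C[C@@H:2]([C:7](Cl)=[CH:6]2)[C@@H:1]1c1cccc(Cl)c1`. The left molecule is a five-membered ring. C7 carries a chlorine and stands next to C2, which is one end of the diene. C5 is the other end. C2, C5 and C6 each bear one hydrogen, and a methylene group links C2 and C5. In the other molecule, N9 carries a methyl group. C1 carries a hydrogen and a benzene ring with a chlorine in the meta position.

The step drawn here, read from left to right, is a hetero-Diels-Alder reaction of a diene with a heterodienophile.

Now I read the bonds off the two sides. C2-C1 forms. C5-N9 forms. C1-N9 drops to a single bond. C2-C7 drops to a single bond, C6-C5 drops to a single bond, and C7-C6 rises to a double bond. The chlorine stays on C7, and the methylene group still links C2 and C5.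

The saddle point and the minima on both sides were optimised at B3LYP-D3(BJ)/def2-SVP, and every other level I use is a single point on those geometries. At that saddle point the reacting atoms form a ring of six atoms, and the transition state is exo.

Two things are open. How high is the barrier, and what reaction energy belongs to the step? And how far do these numbers differ from level to level?

Energies are given in electronic energy at B3LYP-D3(BJ)/def2-SVP in the gas phase and a barrier is counted from the separated molecules, unless something else is named. I start at the geometry's own level and note a 16.8 kcal/mol barrier at B3LYP-D3(BJ)/def2-SVP in the gas phase, in electronic energy, above the separated molecules. I pair it with a reaction energy of -16.1 kcal/mol at B3LYP-D3(BJ)/def2-SVP in the gas phase, in electronic energy, between the separate, relaxed molecules of the two sides.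

Now I go through the other levels by their names. I stay in the functional family of the geometry's own level and change the basis set. What comes out? Here I get a 28.7 kcal/mol barrier at B3LYP/6-31G(d)//B3LYP-D3(BJ)/def2-SVP in the gas phase, in electronic energy, above the separated molecules. The step then carries a reaction energy of -4.4 kcal/mol at B3LYP/6-31G(d)//B3LYP-D3(BJ)/def2-SVP in the gas phase, in electronic energy, between the separate, relaxed molecules of the two sides. With B3LYP-D3(BJ)/def2-SVP as the reference, B3LYP/6-31G(d)//B3LYP-D3(BJ)/def2-SVP gives a barrier, counted from the separated molecules, that is 11.9 kcal/mol higher, in electronic energy in the gas phase.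

Next I change the functional and keep the basis set of the geometry's own level. I note a 13.7 kcal/mol barrier at PBE0-D3(BJ)/def2-SVP//B3LYP-D3(BJ)/def2-SVP in the gas phase, in electronic energy, above the separated molecules. Beside it I put a reaction energy of -25.8 kcal/mol at PBE0-D3(BJ)/def2-SVP//B3LYP-D3(BJ)/def2-SVP in the gas phase, in electronic energy, between the separate, relaxed molecules of the two sides. With B3LYP-D3(BJ)/def2-SVP as the reference, PBE0-D3(BJ)/def2-SVP//B3LYP-D3(BJ)/def2-SVP gives a barrier, counted from the separated molecules, that is 3.1 kcal/mol lower, in electronic energy in the gas phase.

One name remains, with a new functional and a new basis set at once. What does it give? I note a 21.7 kcal/mol barrier at ωB97M-V/def2-TZVP//B3LYP-D3(BJ)/def2-SVP in the gas phase, in electronic energy, above the separated molecules. For the two sides I have a reaction energy of -18.2 kcal/mol at ωB97M-V/def2-TZVP//B3LYP-D3(BJ)/def2-SVP in the gas phase, in electronic energy, between the separate, relaxed molecules of the two sides. With B3LYP-D3(BJ)/def2-SVP as the reference, ωB97M-V/def2-TZVP//B3LYP-D3(BJ)/def2-SVP gives a barrier, counted from the separated molecules, that is 4.9 kcal/mol higher, in electronic energy in the gas phase.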